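On seeing `CC[C:4]#[N+:7][CH2-:9].C/[CH:8]=[CH:1]/[N+](=O)[O-]>>CC[C:4]1=[N:7][CH2:9][C@@H:8](C)[C@@H:1]1[N+](=O)[O-]`, the forecaster reasoned that negative charge on the terminal carbon C9 would meet a carbon-carbon double bond strongly short of electrons. As drawn, from left to right, this step is a 1,3-dipolar cycloaddition of a nitrile ylide to an alkene. Partner A is `[CH2-:9][N+:7]#[C:4]CC`, which bears C4, N7 and C9, and partner B is `C/[CH:8]=[CH:1]/[N+](=O)[O-]`, which bears C1 and C8. The drawing requires two new bonds. C4-C1 joins the carbon bearing the ethyl group to the carbon bearing the nitro group, and C9-C8 joins the methylene end to the carbon bearing the methyl group. The ring of the product has five atoms, C4, N7, C9, C8 and C1, and it keeps a carbon-nitrogen double bond between C4 and N7.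

The forecaster expected the filled orbital of partner A and the empty orbital of partner B to dominate the encounter. That interaction should keep the barrier low. The forecaster reasoned that the filled orbital would be largest at C9 (probably a mistake, as in a simple nitrile ylide it is usually largest at the nitrile carbon, here C4) and that the empty orbital would be largest at C8. It concluded that C9-C8 should therefore be the bond formed most at the transition state. C4-C1 was expected to trail it clearly, with the longer distance of the two. The forecaster argued that a triple bond and a double bond giving way to two new single bonds and a ring should make the step strongly exothermic. It inferred that the transition state should therefore come early and that its forming bonds should still be long.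

Throughout what follows, energies are given in electronic energy with zero-point energy at ωB97M-V/def2-TZVP//B3LYP-D3(BJ)/def2-SVP in the gas phase and a barrier is counted from the separated molecules, unless something else is named. For the climb to the saddle point, the calculation gives a barrier of 5.5 kcal/mol in electronic energy with zero-point energy above the complex of the two partners at ωB97M-V/def2-TZVP//B3LYP-D3(BJ)/def2-SVP in the gas phase. The same saddle point carries a barrier of 0.2 kcal/mol in electronic energy with zero-point energy above the separated molecules at ωB97M-V/def2-TZVP//B3LYP-D3(BJ)/def2-SVP in the gas phase. The blind forecast of 5.0 kcal/mol for the barrier in electronic energy with zero-point energy above the separated molecules at ωB97M-V/def2-TZVP//B3LYP-D3(BJ)/def2-SVP in the gas phase came out 4.8 kcal/mol too high. The whole step comes to a -71.8 kcal/mol reaction energy in electronic energy with zero-point energy between the separate, relaxed molecules of the two sides at ωB97M-V/def2-TZVP//B3LYP-D3(BJ)/def2-SVP in the gas phase.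

The cost of reshaping the two molecules is the next matter. The electronic distortion energy of partner A at B3LYP-D3(BJ)/def2-SVP in the gas phase, 10.3 kcal/mol, is larger than that of partner B, 3.9 kcal/mol. Against these distortions stands an electronic interaction energy of -19.0 kcal/mol between the two distorted partners at the transition state at B3LYP-D3(BJ)/def2-SVP in the gas phase. The frontier orbitals of the two partners enter here as well: the calculation places the HOMO of partner A at -5.3 eV at B3LYP-D3(BJ)/def2-SVP and the LUMO of partner B at -2.4 eV at B3LYP-D3(BJ)/def2-SVP. For the two possible pairings, the gap from the HOMO of partner B to the LUMO of partner A at B3LYP-D3(BJ)/def2-SVP, 7.9 eV, is larger than the gap from the HOMO of partner A to the LUMO of partner B at B3LYP-D3(BJ)/def2-SVP, 2.9 eV.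

For the electrons and the bonds, the bond orders are of Wiberg's kind, in the IAO basis and the charges are IAO charges, at B3LYP-D3(BJ)/def2-SVP. Partner A has given up 0.22 e of charge at the transition state, and partner B has taken up 0.22 e of charge at the transition state. The atom C4 carries -0.06 e on C4 at the reactant end of the path and then 0.09 e on C4 at the transition state.

Now the geometry of the saddle point. The optimised structure has C4-C1 at 2.55 Å. The forecast of 2.75 Å for C4-C1 came out 0.20 Å too long. The bond at the methylene end stands at C9-C8 at 2.48 Å. The forecast of 2.20 Å for C9-C8 came out 0.28 Å too short. In the finished ring the two bonds measure C4-C1 at 1.54 Å at the product end of the path and C9-C8 at 1.55 Å.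

How far have the bonds come at the saddle point? The computed structure has a C4-C1 bond order of 0.13 at the transition state and a C9-C8 bond order of 0.24. Among the bonds already present in the partners, it has a C1-C8 bond order of 1.61 and a C9-N7 bond order of 1.40. C4-C1 has made 13% of its change in bond order, and C9-C8 has made 24% of its change in bond order. On average the two forming bonds stand at 18% of their change in bond order, and the structure has a synchronicity of 0.69 at the transition state. Along the path the bonds change in one stage. The blind forecast that the transition state would be early holds: the saddle point is early.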